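The forecaster thought at once of a double hydrogen transfer run in its costly direction. The drawn structures show the job: `[CH3:8][CH3:6]` meets `[H]/[N:9]=[N:2]\N`, and the products are `[CH2:8]=[CH2:6]` and `N[NH:2][NH2:9]`. H6 leaves C6 for N2, and H8 leaves C8 for N9. In bond terms, C6-H6 breaks and C8-H8 breaks, while H6-N2 forms and H8-N9 forms. The reacting atoms C6, H6, N2, N9, H8 and C8 close a ring of six at the transition state.

The forecaster reasoned that giving up two strong bonds between carbon and hydrogen in a plain alkane would be expensive. It thought that the two new bonds from nitrogen to hydrogen, with the new carbon-carbon double bond, would not pay this back completely. The forecaster argued that a closed-shell ring would spare the system any radical intermediates, and it expected the barrier to stay below that of a one-hydrogen-at-a-time abstraction while still being that of an alkane dehydrogenation by a weak acceptor. The forecaster concluded that the step should cost energy overall, so the transition state should come late and look like the products. On that reasoning C6-H6 was expected to be stretched beyond the midpoint of its breaking. H8-N9 was expected to be fairly short already.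

Now to the calculation, starting with names: partner A is `[CH3:8][CH3:6]`, which bears H8, C6, H6 and C8, and partner B is `[H]/[N:9]=[N:2]\N`, which bears N2 and N9. The geometry of the saddle point comes next. On the side of H6, the optimised structure has C6-H6 measuring 1.10 Å at the reactant end of the path, and then C6-H6 measuring 1.35 Å at the transition state. For this bond, the forecast of 1.42 Å for C6-H6 was 0.07 Å too long, which counts as a hit. The receiving end of the same hydrogen shows H6-N2 measuring 1.30 Å. On the side of H8, the breaking bond appears as C8-H8 measuring 1.49 Å, and the forming one as H8-N9 measuring 1.19 Å. The forecast of 1.30 Å for H8-N9 was 0.11 Å too long, which counts as a hit. The vibration that carries the system over the top is a single imaginary frequency of 1544i cm-1.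

How far have the bonds come at this point? A word on definitions is needed: the bond orders are of Wiberg's kind, in the IAO basis and the charges are IAO charges, at B3LYP-D3(BJ)/def2-SVP. By that count, C6-H6 has covered 54% of the way to its product bond order at the transition state, and C8-H8 has covered 65% of the way to its product bond order. For the two new bonds to nitrogen, H6-N2 has covered 53% of the way to its product bond order, and H8-N9 has covered 64% of the way to its product bond order. Over all of them, the four forming and breaking bonds have made 59% of their change in bond order on average. Regarding the place of the saddle point on the path, the blind forecast that the transition state would be late does not hold: this is a central transition state. The ring's two remaining bonds are found as C6-C8 with a bond order of 1.37 at the transition state and N2-N9 with a bond order of 1.30. As for the course of events, along the path the bonds change in one stage.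

What does all this cost? The convention comes before any figure: energies are given in electronic energy at ωB97M-V/def2-TZVP//B3LYP-D3(BJ)/def2-SVP in the gas phase, unless something else is named, and a barrier is counted from the complex of the two partners. From end to end the computed path has a reaction energy of 17.7 kcal/mol in electronic energy between the minima at the two ends of the path at ωB97M-V/def2-TZVP//B3LYP-D3(BJ)/def2-SVP in the gas phase. Splitting the climb between the two molecules, the 63.5 kcal/mol of electronic energy to distort partner A, the 15.1 kcal/mol of electronic energy to distort partner B and the electronic interaction energy of -26.8 kcal/mol between them add up to the barrier of 51.8 kcal/mol in electronic energy above the separated molecules at B3LYP-D3(BJ)/def2-SVP in the gas phase. The climb itself is a barrier in electronic energy above the complex of the two partners at ωB97M-V/def2-TZVP//B3LYP-D3(BJ)/def2-SVP in the gas phase that comes to 60.6 kcal/mol. Against that figure, the blind forecast of 58.0 kcal/mol for the barrier in electronic energy above the complex of the two partners at ωB97M-V/def2-TZVP//B3LYP-D3(BJ)/def2-SVP in the gas phase was 2.6 kcal/mol too low.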